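`C[C-:3]([CH:7]=[CH2:5])[N+:4]#[C:8]C`

The group that varies in this series sits on C3, the carbon drawn with the formal negative charge, beside the atoms that react. The methyl member shows the common frame: `C[C-:3]([CH:7]=[CH2:5])[N+:4]#[C:8]C>>C[C:3]1=[CH:7][CH2:5][C:8](C)=[N:4]1`. C3 is bonded to N4, which bears the formal positive charge and is triply bonded to C8. C3 is also bonded to C7, and C7 is double-bonded to C5, a methylene end. C8 carries a methyl group in every member.

The same redrawing applies to all twelve. C8-C5 forms, C7-C5 drops to a single bond, N4-C8 drops to a double bond and C3-C7 rises to a double bond. The drawn product is a ring of five atoms holding one nitrogen, as in `C[C:3]1=[CH:7][CH2:5][C:8](C)=[N:4]1`. C7 stands between C3 and C5, and N4 stands between C3 and C8. The varied group is thus attached to neither end of the new bond.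

As drawn, the twelve groups fall into three sets, according to the atom that joins them to C3. Seven members attach a six-membered ring through a ring carbon. Phenyl, 4-chlorophenyl, 4-(trifluoromethyl)phenyl, 4-acetylphenyl, 4-nitrophenyl and pentafluorophenyl have rings of carbon alone, as in `C=C[C-]([N+]#CC)c1ccccc1`, and 4-pyridyl has a ring nitrogen opposite the point of attachment, as in `C=C[C-]([N+]#CC)c1ccncc1`. Three members attach a saturated carbon: methyl, tert-butyl and cyclopentyl, the last drawn as `C=C[C-]([N+]#CC)C1CCCC1`. Two attach a heteroatom directly: methoxy through oxygen, `C=C[C-]([N+]#CC)OC`, and chloro, `C=C[C-](Cl)[N+]#CC`.

How high is the barrier to closing this ring? How far do the twelve differ, and does the set to which a group belongs show in the barrier? Does a second quantity change along with it?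

Energies enter here. What follows is electronic energy at ωB97M-V/def2-TZVP on geometries from B3LYP-D3(BJ)/def2-SVP in the gas phase wherever nothing else is named, with each barrier counted from the reactant at its lowest located minimum.

Beginning with a saturated carbon and a ring on C3, the barrier in electronic energy above the reactant at its lowest located minimum at ωB97M-V/def2-TZVP//B3LYP-D3(BJ)/def2-SVP in the gas phase for the methyl member, 10.2 kcal/mol, is higher than that for the 4-pyridyl member, 9.1 kcal/mol. Two further ring members stand side by side: the barrier in electronic energy above the reactant at its lowest located minimum at ωB97M-V/def2-TZVP//B3LYP-D3(BJ)/def2-SVP in the gas phase for the 4-acetylphenyl member, 9.0 kcal/mol, and that for the 4-chlorophenyl member, 8.8 kcal/mol, are about the same. Pairing a saturated carbon with a ring again, the barrier in electronic energy above the reactant at its lowest located minimum at ωB97M-V/def2-TZVP//B3LYP-D3(BJ)/def2-SVP in the gas phase for the tert-butyl member, 9.6 kcal/mol, and that for the pentafluorophenyl member, 8.6 kcal/mol, are about the same. A ring and a saturated carbon meet once more, and the barrier in electronic energy above the reactant at its lowest located minimum at ωB97M-V/def2-TZVP//B3LYP-D3(BJ)/def2-SVP in the gas phase for the 4-(trifluoromethyl)phenyl member, 8.9 kcal/mol, and that for the cyclopentyl member, 8.8 kcal/mol, are about the same. The phenyl member now stands beside the group bound through oxygen: the barrier in electronic energy above the reactant at its lowest located minimum at ωB97M-V/def2-TZVP//B3LYP-D3(BJ)/def2-SVP in the gas phase for the methoxy member, 7.8 kcal/mol, is lower than that for the phenyl member, 9.0 kcal/mol. Chlorine on C3 is set beside the 4-nitrophenyl member: the barrier in electronic energy above the reactant at its lowest located minimum at ωB97M-V/def2-TZVP//B3LYP-D3(BJ)/def2-SVP in the gas phase for the 4-nitrophenyl member, 9.0 kcal/mol, and that for the chloro member, 9.9 kcal/mol, are about the same. Across all twelve, the calculation finds a range of 2.4 kcal/mol between the lowest and the highest value of the barrier in electronic energy above the reactant at its lowest located minimum at ωB97M-V/def2-TZVP//B3LYP-D3(BJ)/def2-SVP in the gas phase in the series. Beside it stands a range of 3.4 kcal/mol between the lowest and the highest value of the barrier in electronic energy above the reactant at its lowest located minimum at B3LYP-D3(BJ)/def2-SVP in the gas phase in the series.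

Does the reaction energy change from member to member? Ring closure in the methoxy member comes with a reaction energy of -54.4 kcal/mol in electronic energy between the separate, relaxed molecules of the two sides at ωB97M-V/def2-TZVP//B3LYP-D3(BJ)/def2-SVP in the gas phase for the methoxy member. The methyl member has a reaction energy of -52.0 kcal/mol in electronic energy between the separate, relaxed molecules of the two sides at ωB97M-V/def2-TZVP//B3LYP-D3(BJ)/def2-SVP in the gas phase for the methyl member. The 4-pyridyl member stands at a reaction energy of -51.5 kcal/mol in electronic energy between the separate, relaxed molecules of the two sides at ωB97M-V/def2-TZVP//B3LYP-D3(BJ)/def2-SVP in the gas phase for the 4-pyridyl member.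

The next quantity is charge. The charges are IAO charges and the bond orders are of Wiberg's kind, in the IAO basis, at B3LYP-D3(BJ)/def2-SVP. As for the place of the saddle point on the path, the transition state is early in all twelve members. C8 is the triply bonded carbon at one end of the new bond, and the open question is what charge it holds at the transition state across the three sets. With a ring on C3, the calculation places 0.07 e on C8 at the transition state of the phenyl member, 0.07 e on C8 at the transition state of the 4-chlorophenyl member and 0.08 e on C8 at the transition state of the 4-(trifluoromethyl)phenyl member. Three further rings carry 0.09 e on C8 at the transition state of the 4-acetylphenyl member, 0.10 e on C8 at the transition state of the 4-nitrophenyl member and 0.09 e on C8 at the transition state of the 4-pyridyl member. The pentafluorophenyl ring shows 0.09 e on C8 at the transition state of the pentafluorophenyl member. Saturated carbon on C3 comes with 0.04 e on C8 at the transition state of the methyl member, 0.04 e on C8 at the transition state of the tert-butyl member and 0.04 e on C8 at the transition state of the cyclopentyl member. Oxygen and chlorine on C3 stand with 0.01 e on C8 at the transition state of the methoxy member and 0.06 e on C8 at the transition state of the chloro member.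

Does the charge on C8 at the transition state go along with the barrier here?

Among the twelve members, in eight of the sixteen pairs that differ in both, the lower barrier in electronic energy above the reactant at its lowest located minimum at ωB97M-V/def2-TZVP//B3LYP-D3(BJ)/def2-SVP in the gas phase goes with the less positive charge on C8 at the transition state, in the other eight with the more positive: the two do not go one way together; in three further pairs the barrier differs though that charge does not.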